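The bonds to be made in `O=C[C:8]([CH:7]=[CH2:4])=[CH2:9].C[C:3](c1ccccc1)=[S:2]>>C[C@:3]1(c2ccccc2)[CH2:4][CH:7]=[C:8](C=O)[CH2:9][S:2]1` are C4-C3 and C9-S2. No two atoms come apart in the drawing: C3-S2 drops to a single bond, C4-C7 and C8-C9 drop to single bonds, and C7-C8 rises to a double bond. The step drawn here, read from left to right, is a hetero-Diels-Alder reaction of a diene with a thiocarbonyl compound. Partner A is `[CH2:4]=[CH:7][C:8](=[CH2:9])C=O`, which bears C4, C7, C8 and C9, and partner B is `C[C:3](=[S:2])c1ccccc1`, which bears S2 and C3. C4 and C9 are the two methylene ends of partner A, C7 carries one hydrogen, and C8 carries the aldehyde group. C3 carries a methyl group and a phenyl group, and S2 is bonded to C3 alone. Closing both new bonds gives a ring of six atoms, S2, C3, C4, C7, C8 and C9, with the aldehyde group on the ring double bond. Do C4-C3 and C9-S2 form in step, or does one of them lead? How high is the barrier, and what does each partner pay in distortion? Which partner gives electrons?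

The optimised transition state is exo, and its reacting atoms form a ring of six. At this saddle point the calculation finds lengths of 2.72 Å for C4-C3 and 2.08 Å for C9-S2 at the transition state. The path ends with C4-C3 measuring 1.56 Å at the product end of the path and C9-S2 measuring 1.85 Å. How far has each bond come? Bond orders are Wiberg bond orders in the IAO basis, at B3LYP-D3(BJ)/def2-SVP. The bond order of C4-C3 at the transition state, 0.19, is smaller than that of C9-S2, 0.66. Measured against the whole change, C4-C3 has covered 20% of the way to its product bond order at the transition state, while C9-S2 has covered 67% of the way to its product bond order. Along the path C4-C3 lags behind C9-S2. On average the two forming bonds stand at 44% of their change in bond order at the transition state, and the same structure has a synchronicity of 0.46 at the transition state. The bonds of the two partners are in motion there too, with a bond order of 1.39 for C3-S2 at the transition state and a bond order of 1.67 for C4-C7. Along the path the bonds change in one stage, and the saddle point is central.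

What does this structure cost? Unless something else is named, an energy here is an electronic energy at ωB97M-V/def2-TZVP on geometries from B3LYP-D3(BJ)/def2-SVP in the gas phase and a barrier is counted from the separated molecules. For this step the calculation gives a barrier of 10.6 kcal/mol at ωB97M-V/def2-TZVP//B3LYP-D3(BJ)/def2-SVP in the gas phase, in electronic energy, above the separated molecules. What does it take to bend each partner into shape, and what does their contact return? The 16.3 kcal/mol of electronic energy to distort partner A, the 3.7 kcal/mol of electronic energy to distort partner B and the electronic interaction energy of -17.2 kcal/mol between them add up to the barrier of 2.8 kcal/mol in electronic energy above the separated molecules at B3LYP-D3(BJ)/def2-SVP in the gas phase. The question of the electrons leads to the frontier orbitals. Partner B offers the HOMO of partner B at -5.9 eV at B3LYP-D3(BJ)/def2-SVP, and partner A offers the LUMO of partner A at -2.2 eV at B3LYP-D3(BJ)/def2-SVP. The gap from the HOMO of partner B to the LUMO of partner A at B3LYP-D3(BJ)/def2-SVP, 3.7 eV, is smaller than the gap from the HOMO of partner A to the LUMO of partner B at B3LYP-D3(BJ)/def2-SVP, 4.5 eV. The step ends with a reaction energy of -43.2 kcal/mol at ωB97M-V/def2-TZVP//B3LYP-D3(BJ)/def2-SVP in the gas phase, in electronic energy, between the separate, relaxed molecules of the two sides.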